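In `C[C:4](Cl)=[C:1]=O.CC(C(C)C)=[C:2]=[O:3]>>C/C(C(C)C)=[C:2]1\[C@@:4](C)(Cl)[C:1](=O)[O:3]1` two bonds have to be made, C4-C2 and C1-O3, and every atom of both molecules stays in the product. Both molecules are ketenes. In `C[C:4](Cl)=[C:1]=O` the carbon C4 carries a methyl group and a chlorine and is doubly bonded to C1, which is doubly bonded to its own oxygen. In `CC(=[C:2]=[O:3])C(C)C` the central carbon C2 is doubly bonded to O3 on one side and, on the other, to a carbon bearing a methyl group and an isopropyl group.

Each molecule offers one double bond to the reaction: C4-C1 from the chlorinated ketene, C2-O3 from the other. C4 joins C2, and O3 joins C1. Followed round, C2, C4, C1 and O3 make a closed path, so the product `C/C(=[C:2]1/[O:3][C:1](=O)[C@:4]1(C)Cl)C(C)C` holds a four-membered ring with one oxygen in it. C4-C1 drops to a single bond and C2-O3 drops to a single bond, and both remain in the ring.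

The remaining double bonds stay where they are drawn. C1 keeps the double bond to its own oxygen and also holds O3, so the ring contains an ester group. C2 keeps its double bond to the carbon with the methyl and isopropyl groups, which stands outside the ring. C4 has three neighbours in the reactant and four in the product: the methyl group, the chlorine, C1 and C2. The product is drawn with one configuration at this centre.

One ketene's carbon-carbon double bond thus meets the other's carbon-oxygen double bond in the same step. How high is the saddle point on the way to this product?

No structure was relaxed in a solvent: each number there rests on single points at the gas-phase geometries and is set against the gas phase; energies are electronic, at B3LYP-D3(BJ)/def2-SVP, the barrier counted from the complex of the two partners; 0.5 kcal/mol or less counts as about the same. The calculation finds a barrier of 26.2 kcal/mol in the gas phase for this step. For acetonitrile, the conductor-like model lowers the barrier by 0.6 kcal/mol; SMD lowers it by 0.7 kcal/mol. For toluene, the conductor-like model lowers the barrier by 0.3 kcal/mol; SMD lowers it by 0.5 kcal/mol: both count as about the same as in the gas phase. Between the two solvents in the conductor-like model the barrier differs by 0.3 kcal/mol, which counts as about the same. By charge is meant the IAO charge. As drawn, the labelled atoms are C4 and C1 of the chlorinated ketene and C2 and O3 of the other ketene; C4-C2 and C1-O3 form, C4-C1 drops to a single bond and C2-O3 drops to a single bond. The labelled atoms bear about as much charge, whatever its sign, at the transition state as at the reactant end of the path. In every 100 steps computed alike whose labelled atoms bear about as much charge, signs aside, at the transition state, acetonitrile in the conductor-like model lowers the barrier in 51, raises it in 16 and leaves it about the same in 33: this step belongs to the 51 with the lower barrier; in SMD acetonitrile lowers this step's barrier.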